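`COC(=O)C[N:2]=[N+:8]=[N-:4].C[C:3](C=O)=[CH2:7]>>COC(=O)C[N:2]1[N:8]=[N:4][CH2:7][C@:3]1(C)C=O`

`COC(=O)C[N:2]=[N+:8]=[N-:4].C[C:3](C)=[CH2:7]>>COC(=O)C[N:2]1[N:8]=[N:4][CH2:7][C:3]1(C)C`

The two reactions shown share their class: either one, taken from left to right as drawn, is a 1,3-dipolar cycloaddition of an azide to an alkene.

The single change between the two structures is the group on C3: the formyl member carries a formyl group there, and the methyl member carries a methyl group in its place, beside the methyl group that both alkenes have on C3. The left-hand side of each reaction holds two molecules. One is the azide, in which the chain N2, N8, N4 is attached through N2 to the methylene carbon of a methyl ester; the other is the alkene, with the double bond C3-C7 between the substituted C3 and the terminal methylene carbon C7. The right-hand side of each reaction holds one molecule, with a five-membered ring of N2, N8, N4, C7 and C3. Two bonds form: N2-C3 and N4-C7. C3-C7 drops to a single bond, and N2-N8 drops to a single bond; no pair of labelled atoms loses its bond. The formal charges on N8 and N4 of the azide are absent from the ring. The changed group stands directly on C3 on both sides: on the left on an atom of the double bond, on the right on the ring atom bonded to N2 and C7.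

The structures of reactants and products were optimised once, at B3LYP-D3(BJ)/def2-SVP, and both levels use them; lower means more negative or less positive, and a lower member is named only where the two differ by more than 1.0 kcal/mol; a reaction energy is, for both members, the difference between the separate, relaxed molecules of the two sides, left-hand side subtracted from right-hand side; neither the kind of energy nor the medium changes: each number is an electronic reaction energy in the gas phase. The formyl member has a reaction energy of -25.7 kcal/mol at M06-2X/def2-TZVP, the methyl member one of -27.3 kcal/mol, so that the methyl member lies 1.6 kcal/mol lower. At ωB97M-V/def2-TZVP, -29.0 kcal/mol is computed as the reaction energy of the formyl member, -30.7 kcal/mol as that of the methyl member; the methyl member's reaction energy is the lower of the two, by 1.7 kcal/mol. The methyl member's reaction energy less the formyl member's equals the energy of an exchange on paper, in which the methyl member's reaction runs forwards and the formyl member's backwards. On going from M06-2X/def2-TZVP to ωB97M-V/def2-TZVP the reaction energy of the formyl member shifts by -3.3 kcal/mol, the one of the methyl member by -3.4 kcal/mol; that takes the difference from -1.6 kcal/mol to -1.7 kcal/mol: a change of 0.1 kcal/mol. For 837 counted pairs from 758 reactions of the class, the median shift of a reaction energy is 3.3 kcal/mol in size, the median change of a difference 0.2 kcal/mol; eight in ten differences change by 0.4 kcal/mol or less; a lower member is named at M06-2X/def2-TZVP in 538 pairs; at ωB97M-V/def2-TZVP that member stays lower in 514, gives way in none, and the call is too close in 24; this pair was itself counted for the class. Looking ahead to the next pair of this class, take the difference at ωB97M-V/def2-TZVP to be its value at M06-2X/def2-TZVP: within 0.4 kcal/mol of that value eight times out of ten; of the 538 ranked pairs the ranking survives in 514; single reaction energies are shifted at least twice as much, 3.3 kcal/mol against 0.2 kcal/mol in the median; the counts compare one setting with the other and give no verdict on either level. Held against that rule, this pair's difference changes by 0.1 kcal/mol, within the rule's 0.4 kcal/mol; at M06-2X/def2-TZVP as at ωB97M-V/def2-TZVP, the lower reaction energy belongs to the methyl member.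

How often such an estimate holds was counted on some computed cases of the class; for further cases it may hold less often.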